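The forecaster in this case saw the structures, the bonds that change, the level of theory, the medium and the question put to it. It saw no number of the calculation. The step before it is `C[Si](C)(C)[C:4]([CH:5]=[CH2:8])=[N+:7]=[N-:9]>>C[Si](C)(C)[C:4]1=[CH:5][CH2:8][N:9]=[N:7]1`. The step drawn here, read from left to right, is a 1,5-electrocyclisation of a vinyldiazo compound to a 3H-pyrazole.

Some things can be read off the drawing. C4 carries the trimethylsilyl group, the vinyl group and the diazo unit, whose terminal atom is N9, and the vinyl group ends in the methylene carbon C8. C8-N9 is the one bond that forms, and none breaks. As drawn, C5-C4 rises to a double bond, C8-C5 drops to a single bond and C4-N7 drops to a single bond. The product is a five-membered ring with two adjacent nitrogens. How high the climb stands and what the saddle point looks like cannot be read from the drawing.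

From these structures the forecaster reasoned that the step would be strongly exothermic. It reasoned that one new bond would be gained at the cost of two pi bonds. The forecaster judged the polarity of the new bond favourable, with the terminal diazo nitrogen as nucleophile and C8 as a soft electrophilic site, but it probably had these roles the wrong way round, since a vinyldiazo compound is normally nucleophilic at carbon and electrophilic at the terminal nitrogen. It assumed that the electrons would move in a pericyclic fashion and that the geometric demand would be small. Some cost should arise from rotating the vinyl group into place and from bending the linear diazo group. Given the exothermicity, the transition state should come early, with the carbon-nitrogen distance still long and the diazo group only partly bent. From all this it guessed a single figure for the barrier. It also guessed a value for the forming distance. The forecaster reasoned that this distance should be somewhat shorter than in typical ring closures because nitrogen is smaller than carbon.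

How high is the climb? Unless something else is named, an energy here is an electronic energy at ωB97M-V/def2-TZVP on geometries from B3LYP-D3(BJ)/def2-SVP in the gas phase, and a barrier is counted from the reactant at its lowest located minimum. On the geometries optimised at B3LYP-D3(BJ)/def2-SVP, the saddle point's and those of the minima on both sides, the barrier in electronic energy above the reactant at its lowest located minimum in the gas phase comes to 29.0 kcal/mol at B3LYP-D3(BJ)/def2-SVP, 26.8 kcal/mol at B3LYP/6-31G(d), 30.1 kcal/mol at M06-2X/6-31G(d), 30.6 kcal/mol at ωB97X-D/def2-TZVP and 28.7 kcal/mol at ωB97M-V/def2-TZVP. The blind forecast of 20.0 kcal/mol for the barrier in electronic energy above the reactant at its lowest located minimum at ωB97M-V/def2-TZVP//B3LYP-D3(BJ)/def2-SVP in the gas phase was 8.7 kcal/mol too low.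

Two continuum models were tried, each for two solvents. With the first model, going from the gas phase to a conductor-like polarizable continuum model of acetonitrile at B3LYP-D3(BJ)/def2-SVP, in electronic energy, moves the barrier, counted from the reactant at its lowest located minimum, by 0.3 kcal/mol, which counts as about the same, and going from the gas phase to a conductor-like polarizable continuum model of toluene at B3LYP-D3(BJ)/def2-SVP, in electronic energy, moves the barrier, counted from the reactant at its lowest located minimum, by 0.1 kcal/mol, which counts as about the same. With the second, going from the gas phase to the SMD (solvation model based on density) continuum model of acetonitrile at B3LYP-D3(BJ)/def2-SVP, in electronic energy, moves the barrier, counted from the reactant at its lowest located minimum, by 0.8 kcal/mol, which counts as about the same, and going from the gas phase to the SMD (solvation model based on density) continuum model of toluene at B3LYP-D3(BJ)/def2-SVP, in electronic energy, moves the barrier, counted from the reactant at its lowest located minimum, by 0.6 kcal/mol, which counts as about the same.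

The saddle point at the top of this climb has a single imaginary frequency of 545i cm-1, and the path runs in one stage. The distance to look at along that path is the one between the two ends of the chain. The optimised structure at the saddle point has C8-N9 measuring 2.17 Å at the transition state. The forecast of 2.20 Å for C8-N9 was 0.03 Å too long, which counts as a hit. In the closed ring the calculation has C8-N9 measuring 1.47 Å at the product end of the path.

The look of the saddle point is the remaining question. By bond order is meant the Wiberg bond order in the IAO basis, by charge the IAO charge, at B3LYP-D3(BJ)/def2-SVP. The new bond appears there as C8-N9 with a bond order of 0.46 at the transition state, and C8-N9 has made 41% of its change in bond order. Along the carbon chain, the same structure shows C5-C4 with a bond order of 1.45 and C8-C5 with a bond order of 1.43. In the diazo unit it shows C4-N7 with a bond order of 1.19 and N7-N9 with a bond order of 2.13. The blind forecast that the transition state would be early does not hold: this is a central transition state.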